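What has to happen to the bonds in `CN(C)C(=O)[CH2:6][N+:4]#[C-:3]>>CN(C)C(=O)[CH2:6][C:3]#[N:4]`, and how high is the barrier of that change?

Two bonds have to change: C6-C3 forms and C6-N4 breaks. As drawn, from left to right, this step is a rearrangement of an isocyanide to a nitrile. Take the reactant, `CN(C)C(=O)[CH2:6][N+:4]#[C-:3]`, and read it through the chain. Two methyl groups sit on the amide nitrogen, and that nitrogen is bonded to a carbonyl carbon. The carbonyl carbon is bonded in turn to C6, a methylene carbon with two hydrogens. The remaining neighbour of C6 is N4. N4 carries a formal positive charge and is joined by a triple bond to C3, which carries a formal negative charge. C3 is the end of the chain: N4 is its one neighbour, and it bears neither hydrogen nor any other group. The molecule is an open chain, with no ring anywhere.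

The reacting atoms are three: C6, N4 and C3. Of these, C6 is the atom that changes its partner: it holds N4 on the left of the arrow and C3 on the right. The carbonyl carbon and the two hydrogens remain on C6 on both sides, and C3 and N4 remain joined to each other by a triple bond as drawn. New in the product, `CN(C)C(=O)[CH2:6][C:3]#[N:4]`, is the C6-C3 bond: C3 now bears C6 and the triple bond to N4, N4 is the terminal atom of a cyano group, and the drawn structure is neutral at every atom.

Barriers from the reactant at its lowest located minimum, in electronic energy, in the gas phase, on geometries optimised at B3LYP-D3(BJ)/def2-SVP. The barrier of this step: 43.1 kcal/mol at B3LYP/def2-SVP; 43.2 kcal/mol at B3LYP-D3(BJ)/def2-SVP; the move, +0.1 kcal/mol. That move has a median of +0.2 kcal/mol in its class (192 steps computed alike) and runs from -0.1 kcal/mol to +0.4 kcal/mol in eight of ten: this step lies inside that span. The class's median move, +0.2 kcal/mol, is small: what counts on a next step of this class computed alike is the allowance: the barrier at B3LYP/def2-SVP with the median added came within 0.3 kcal/mol of the barrier at B3LYP-D3(BJ)/def2-SVP in eight of ten or more of these steps. Held against this step: the sum, 43.3 kcal/mol, lies 0.1 kcal/mol from the barrier at B3LYP-D3(BJ)/def2-SVP, 43.2 kcal/mol: inside the allowance.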